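Look first at what sits on the reacting atoms of `CC(C)(C)[C@H:3]1[CH:9]=[CH:7][CH2:8][C:5](=O)[O:2]1`. C3 carries a tert-butyl group, one hydrogen and the ring oxygen O2. Its other ring neighbour is C9, one end of the ring double bond between C9 and C7. C5 is the carbonyl carbon, bonded to O2 and to the methylene C8. The ring as drawn has six atoms.

Which bonds must change? C8-C5 breaks and C3-O2 breaks. C9-C3 rises to a double bond, C8-C7 rises to a double bond, and C7-C9 drops to a single bond. O2-C5 rises to a double bond, and you are left with the diene `C=C/C=C/C(C)(C)C` and carbon dioxide, `O=C=O`.

As drawn, from left to right, this step is a retro-hetero-Diels-Alder loss of carbon dioxide from a 3,6-dihydro-2-pyranone to a diene.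

How high should the barrier be? The forecaster reasoned that carbon dioxide would leave easily as a very stable molecule and that the diene would gain conjugation. It thought the tert-butyl group on C3 would help too. The forecaster concluded that these would ease the climb.

What of the overall energy? The forecaster reasoned that giving up two single bonds to gain two double bonds would be costly. It expected carbon dioxide and the conjugated diene to repay that cost. The products should then lie below the reactant in electronic energy.

Now you need a convention. Unless something else is named, an energy here is an electronic energy at ωB97M-V/def2-TZVP on geometries from B3LYP-D3(BJ)/def2-SVP in the gas phase, and a barrier is counted from the reactant at its lowest located minimum.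

How high is the saddle point? The calculation arrives at a barrier in electronic energy above the reactant at its lowest located minimum at ωB97M-V/def2-TZVP//B3LYP-D3(BJ)/def2-SVP in the gas phase that comes to 42.7 kcal/mol. The blind forecast of 33.0 kcal/mol for the barrier in electronic energy above the reactant at its lowest located minimum at ωB97M-V/def2-TZVP//B3LYP-D3(BJ)/def2-SVP in the gas phase came out 9.7 kcal/mol too low.

You can now walk through the kinds of energy. Take zero-point energy into the count and you find a barrier in electronic energy with zero-point energy above the reactant at its lowest located minimum at ωB97M-V/def2-TZVP//B3LYP-D3(BJ)/def2-SVP in the gas phase that comes to 40.2 kcal/mol. Enthalpy brings you to a barrier in enthalpy above the reactant at its lowest located minimum at ωB97M-V/def2-TZVP//B3LYP-D3(BJ)/def2-SVP in the gas phase that comes to 40.5 kcal/mol.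

What is the free energy of activation? It is the gap in that quantity between the transition state and the reactant, the term that enters the rate constant of the step.

Here the harmonic treatment gives a barrier in free energy (harmonic, 1 atm) above the reactant at its lowest located minimum at ωB97M-V/def2-TZVP//B3LYP-D3(BJ)/def2-SVP in the gas phase that comes to 39.8 kcal/mol. Treat the low modes after Grimme and you have a barrier in free energy (low modes after Grimme, 1 atm) above the reactant at its lowest located minimum at ωB97M-V/def2-TZVP//B3LYP-D3(BJ)/def2-SVP in the gas phase that comes to 39.7 kcal/mol. The change of standard state gives a barrier in free energy (harmonic, 1 M) above the reactant at its lowest located minimum at ωB97M-V/def2-TZVP//B3LYP-D3(BJ)/def2-SVP in the gas phase that comes to 39.8 kcal/mol and a barrier in free energy (low modes after Grimme, 1 M) above the reactant at its lowest located minimum at ωB97M-V/def2-TZVP//B3LYP-D3(BJ)/def2-SVP in the gas phase that comes to 39.7 kcal/mol.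

Back in electronic energy, where else can the count start? The path's own end gives a barrier in electronic energy above the minimum at the reactant end of the path at ωB97M-V/def2-TZVP//B3LYP-D3(BJ)/def2-SVP in the gas phase that comes to 42.7 kcal/mol.

And the two sides of the equation? The step comes with a reaction energy of 3.8 kcal/mol in electronic energy between the separate, relaxed molecules of the two sides at ωB97M-V/def2-TZVP//B3LYP-D3(BJ)/def2-SVP in the gas phase. The blind forecast of -6.0 kcal/mol for the reaction energy in electronic energy between the separate, relaxed molecules of the two sides at ωB97M-V/def2-TZVP//B3LYP-D3(BJ)/def2-SVP in the gas phase came out 9.8 kcal/mol too low.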